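What happens to the barrier of the addition of `CC[C:2]#[N+:1][N-:5]C` to `[CH:8]#[C:3]C(F)(F)F` when the ethyl group on C2 is replaced by a trifluoromethyl group, giving `C[N-][N+]#CC(F)(F)F`?

Read off the drawings, the ethyl member has an ethyl group on C2, and the trifluoromethyl member has a trifluoromethyl group on that same atom. C2 gains a bond in the reaction: C2-C3 forms, and N5-C8 forms in the same step, closing the five-membered ring of `CC[c:2]1[n:1][n:5](C)[cH:8][c:3]1C(F)(F)F`. C3 of the alkyne carries a trifluoromethyl group of its own, and C8 carries a hydrogen. The change sits directly on a reacting atom, and in the product it stands next to the group on C3.

From these structures the forecaster reasoned that donation of electrons from the molecule bearing C2 into the alkyne would govern the reaction. An ethyl group on C2 should strengthen that donation, and a trifluoromethyl group should weaken it. The forecaster expected two trifluoromethyl groups to press on each other as C2-C3 forms, and it thought an ethyl group could turn away from that contact. The forecaster concluded that the ethyl member would have the lower barrier and guessed a definite gap between the two.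

Unless something else is named, an energy here is an electronic energy at ωB97M-V/def2-TZVP on geometries from B3LYP-D3(BJ)/def2-SVP in the gas phase, and a barrier is counted from the separated molecules. On the direction of the effect, the blind forecast that the ethyl member would have the lower barrier holds: the barrier in electronic energy above the separated molecules at ωB97M-V/def2-TZVP//B3LYP-D3(BJ)/def2-SVP in the gas phase for the trifluoromethyl member, 4.9 kcal/mol, is higher than that for the ethyl member, 0.2 kcal/mol. The blind forecast of 3.0 kcal/mol for the gap by which the ethyl member would lie below the other, both barriers taken in electronic energy above the separated molecules at ωB97M-V/def2-TZVP//B3LYP-D3(BJ)/def2-SVP in the gas phase, came out 1.7 kcal/mol too small, which counts as a hit. In the calculation, the barrier in electronic energy above the separated molecules at ωB97M-V/def2-TZVP//B3LYP-D3(BJ)/def2-SVP in the gas phase of the ethyl member lies 4.7 kcal/mol below that of the trifluoromethyl member. Beside it stands a second pair of barriers: the barrier in electronic energy above the separated molecules at B3LYP-D3(BJ)/def2-SVP in the gas phase for the ethyl member, -3.1 kcal/mol, is lower than that for the trifluoromethyl member, 0.6 kcal/mol.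

Now the transition state of each member, taken bond by bond. Bond orders are Wiberg bond orders in the IAO basis and charges are IAO charges, at B3LYP-D3(BJ)/def2-SVP. The varied group stands on C2. The bond to ask about next is C2-C3. C2-C3 at the transition state of the ethyl member, 2.42 Å, is longer than that bond at the transition state of the trifluoromethyl member, 2.38 Å. Turning to the second new bond, the two members are about the same in the N5-C8 distance and the charge on C8, all at the transition state. On how evenly the two new bonds change, at the transition state of the ethyl member, N5-C8 and C2-C3 are about equally far along, and at the transition state of the trifluoromethyl member, C2-C3 and N5-C8 are about equally far along. As for the position on the path, the transition state is early in both members. At the end of the step, with the ring closed, the reaction energy in electronic energy between the separate, relaxed molecules of the two sides at ωB97M-V/def2-TZVP//B3LYP-D3(BJ)/def2-SVP in the gas phase for the trifluoromethyl member, -123.3 kcal/mol, and that for the ethyl member, -122.5 kcal/mol, are about the same.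

Charges come next, at three reacting atoms. At C2, the atom carrying the varied group, the charge on C2 at the transition state of the trifluoromethyl member, -0.07 e, is more negative than that at the transition state of the ethyl member, 0.03 e. At C3, across the forming bond, the charge on C3 at the transition state of the trifluoromethyl member, -0.11 e, is more positive than that at the transition state of the ethyl member, -0.14 e. The remaining atom to look at is N5, and there the charge on N5 at the transition state of the trifluoromethyl member, -0.16 e, is more positive than that at the transition state of the ethyl member, -0.22 e.

Which charge on N5 goes with the lower barrier?

In this pair the lower barrier in electronic energy above the separated molecules at ωB97M-V/def2-TZVP//B3LYP-D3(BJ)/def2-SVP in the gas phase goes with the more negative charge on N5 at the transition state.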